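Bonds to make and break in `CC[C:1](CCC/[CH:9]=[CH:7]/[CH:2]=[CH2:5])=[CH2:3]>>CC[C@:1]12CCC[C@H:9]1[CH:7]=[CH:2][CH2:5][CH2:3]2`: C5-C3 and C9-C1 form as new bonds, and no bond breaks outright. C3-C1 drops to a single bond, C5-C2 drops to a single bond, C7-C9 drops to a single bond, and C2-C7 rises to a double bond. A chain of three methylene groups joins C1 to C9, and C1 also carries the ethyl group. Counted in the product, C1, C9, C7, C2, C5 and C3 make a six-membered ring, and C1, C9 and the three methylene carbons make a five-membered ring.

As drawn, from left to right, this step is an intramolecular Diels-Alder reaction.

Geometry first: the saddle point and the minima on both sides were optimised at B3LYP-D3(BJ)/def2-SVP, and every other level in these notes is a single point on those structures. At that saddle point the ring fusion is cis.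

Open questions for later me: how high is the barrier at the geometry's own level, what does it read at each other level, and what does the reaction energy come to each time?

Here the level is B3LYP-D3(BJ)/def2-SVP in the gas phase, energies are told in electronic energy and a barrier is measured from the reactant at its lowest located minimum, save where something else is named. The optimised saddle point stands at a 23.8 kcal/mol barrier above the reactant at its lowest located minimum, in electronic energy at B3LYP-D3(BJ)/def2-SVP in the gas phase. The step as a whole has a -33.2 kcal/mol reaction energy between the reactant and the product, each at its lowest located minimum, in electronic energy at B3LYP-D3(BJ)/def2-SVP in the gas phase.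

What happens if only the basis set is swapped? A single point on the same structures places the saddle point at a 26.6 kcal/mol barrier above the reactant at its lowest located minimum, in electronic energy at B3LYP-D3(BJ)/def2-TZVP//B3LYP-D3(BJ)/def2-SVP in the gas phase. For the step as a whole, the same level has a -26.8 kcal/mol reaction energy between the reactant and the product, each at its lowest located minimum, in electronic energy at B3LYP-D3(BJ)/def2-TZVP//B3LYP-D3(BJ)/def2-SVP in the gas phase. Set against B3LYP-D3(BJ)/def2-SVP, B3LYP-D3(BJ)/def2-TZVP//B3LYP-D3(BJ)/def2-SVP raises the barrier, counted from the reactant at its lowest located minimum, by 2.8 kcal/mol; both barriers are in electronic energy in the gas phase.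

And if the basis set stays as it was at the start and the functional is swapped? Here the saddle point stands at a 21.6 kcal/mol barrier above the reactant at its lowest located minimum, in electronic energy at PBE0-D3(BJ)/def2-SVP//B3LYP-D3(BJ)/def2-SVP in the gas phase. The step has a -43.7 kcal/mol reaction energy between the reactant and the product, each at its lowest located minimum, in electronic energy at PBE0-D3(BJ)/def2-SVP//B3LYP-D3(BJ)/def2-SVP in the gas phase. Set against B3LYP-D3(BJ)/def2-SVP, PBE0-D3(BJ)/def2-SVP//B3LYP-D3(BJ)/def2-SVP lowers the barrier, counted from the reactant at its lowest located minimum, by 2.2 kcal/mol; both barriers are in electronic energy in the gas phase.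

Two levels remain, and each differs from the geometry's own level in both functional and basis set. The first single point of the pair has a 28.3 kcal/mol barrier above the reactant at its lowest located minimum, in electronic energy at M06-2X/def2-TZVP//B3LYP-D3(BJ)/def2-SVP in the gas phase. Its figure for the step is a -33.6 kcal/mol reaction energy between the reactant and the product, each at its lowest located minimum, in electronic energy at M06-2X/def2-TZVP//B3LYP-D3(BJ)/def2-SVP in the gas phase. Set against B3LYP-D3(BJ)/def2-SVP, M06-2X/def2-TZVP//B3LYP-D3(BJ)/def2-SVP raises the barrier, counted from the reactant at its lowest located minimum, by 4.5 kcal/mol; both barriers are in electronic energy in the gas phase.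

On the same structures, the second single point places the saddle point at a 30.0 kcal/mol barrier above the reactant at its lowest located minimum, in electronic energy at ωB97X-D/def2-TZVP//B3LYP-D3(BJ)/def2-SVP in the gas phase. The step comes with a -36.0 kcal/mol reaction energy between the reactant and the product, each at its lowest located minimum, in electronic energy at ωB97X-D/def2-TZVP//B3LYP-D3(BJ)/def2-SVP in the gas phase. Set against B3LYP-D3(BJ)/def2-SVP, ωB97X-D/def2-TZVP//B3LYP-D3(BJ)/def2-SVP raises the barrier, counted from the reactant at its lowest located minimum, by 6.2 kcal/mol; both barriers are in electronic energy in the gas phase.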